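`COC(=O)[C:7]1=[C:2]([N+](=O)[O-])[C@@H:6]2CC[C@H:1]1[C:8]2=[O:5]`

The ester group sits on C7 and the nitro group on C2, the two ends of the ring double bond, in the step drawn as `COC(=O)[C:7]1=[C:2]([N+](=O)[O-])[C@@H:6]2CC[C@H:1]1[C:8]2=[O:5]>>COC(=O)[C:7]1=[CH:1]CC[CH:6]=[C:2]1[N+](=O)[O-].[C-:8]#[O+:5]`. C7 is joined to the bridgehead C1, and C2 to the bridgehead C6. Each bridgehead carries the carbonyl carbon C8, which spans them as a one-atom bridge with O5 on it, and a two-carbon chain of methylene groups links the same two bridgeheads.

As drawn, from left to right, this step is a cheletropic loss of carbon monoxide from a cyclic ketone to a diene.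

Which bonds have to change? C6-C8 and C1-C8 both break, and C8 leaves with O5 as carbon monoxide. C6-C2 rises to a double bond, C7-C1 rises to a double bond, C8-O5 rises to a triple bond, and C2-C7 drops to a single bond. What remains of the bicycle is a single ring of six carbons. The ester group and the nitro group stay on their carbons, now at the two inner positions of the diene.

How much energy does this step take, and how far does that number differ from level to level? The saddle point and the minima on both sides were optimised at B3LYP-D3(BJ)/def2-SVP, and every other level is a single point on those geometries. Barriers are counted from the reactant at its lowest located minimum; unless something else is named they are given in electronic energy, in the gas phase, at B3LYP-D3(BJ)/def2-SVP.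

What does each change of level do to the barrier? Two neighbours of the geometry's own level come first, each differing from it in one part of its name.

Set against B3LYP-D3(BJ)/def2-SVP, B3LYP/def2-SVP//B3LYP-D3(BJ)/def2-SVP moves the barrier, counted from the reactant at its lowest located minimum, by 0.9 kcal/mol, which counts as about the same, both in electronic energy in the gas phase.

Set against B3LYP-D3(BJ)/def2-SVP, B3LYP-D3(BJ)/6-31G(d)//B3LYP-D3(BJ)/def2-SVP lowers the barrier, counted from the reactant at its lowest located minimum, by 1.1 kcal/mol, both in electronic energy in the gas phase.

Three levels with another name in front of the slash remain.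

Set against B3LYP-D3(BJ)/def2-SVP, M06-2X/6-311+G(d,p)//B3LYP-D3(BJ)/def2-SVP moves the barrier, counted from the reactant at its lowest located minimum, by 0.2 kcal/mol, which counts as about the same, both in electronic energy in the gas phase.

The next one has a basis set of its own as well.

Set against B3LYP-D3(BJ)/def2-SVP, ωB97M-V/def2-TZVP//B3LYP-D3(BJ)/def2-SVP raises the barrier, counted from the reactant at its lowest located minimum, by 3.0 kcal/mol, both in electronic energy in the gas phase.

The last one keeps the basis set of the geometry's own level.

Set against B3LYP-D3(BJ)/def2-SVP, ωB97X-D/def2-SVP//B3LYP-D3(BJ)/def2-SVP raises the barrier, counted from the reactant at its lowest located minimum, by 7.5 kcal/mol, both in electronic energy in the gas phase.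

What, then, are the barriers themselves, with the geometry's own level at the head and the others in that same order?

With the saddle point and the minima on both sides kept as optimised at B3LYP-D3(BJ)/def2-SVP, the barrier in electronic energy above the reactant at its lowest located minimum in the gas phase comes to 31.3 kcal/mol at B3LYP-D3(BJ)/def2-SVP, 32.2 kcal/mol at B3LYP/def2-SVP, 30.2 kcal/mol at B3LYP-D3(BJ)/6-31G(d), 31.1 kcal/mol at M06-2X/6-311+G(d,p), 34.3 kcal/mol at ωB97M-V/def2-TZVP and 38.8 kcal/mol at ωB97X-D/def2-SVP.

The two sides of the step remain: how far apart do the separate molecules lie on these six levels? The step carries a reaction energy of 5.9 kcal/mol in electronic energy between the separate, relaxed molecules of the two sides at B3LYP-D3(BJ)/def2-SVP in the gas phase. Beside it stands a reaction energy of 2.1 kcal/mol in electronic energy between the separate, relaxed molecules of the two sides at B3LYP/def2-SVP//B3LYP-D3(BJ)/def2-SVP in the gas phase. In the same order comes a reaction energy of 6.2 kcal/mol in electronic energy between the separate, relaxed molecules of the two sides at B3LYP-D3(BJ)/6-31G(d)//B3LYP-D3(BJ)/def2-SVP in the gas phase. Then there is a reaction energy of 0.3 kcal/mol in electronic energy between the separate, relaxed molecules of the two sides at M06-2X/6-311+G(d,p)//B3LYP-D3(BJ)/def2-SVP in the gas phase. Next stands a reaction energy of 2.4 kcal/mol in electronic energy between the separate, relaxed molecules of the two sides at ωB97M-V/def2-TZVP//B3LYP-D3(BJ)/def2-SVP in the gas phase. The row closes with a reaction energy of 9.6 kcal/mol in electronic energy between the separate, relaxed molecules of the two sides at ωB97X-D/def2-SVP//B3LYP-D3(BJ)/def2-SVP in the gas phase.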